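The question: in the step `O=[C:3]1[NH:9][CH2:8][C@@H:1]1O>>O=[C:3]=[NH:9].O[CH:1]=[CH2:8]`, which bonds of the ring change, what does each reacting atom bear in the products, and what barrier does the step have? The reactant is a four-membered lactam with a hydroxyl group on the ring carbon next to the carbonyl group. C3 is the carbonyl carbon: it bears a doubly bonded oxygen and is joined to N9 and C1. C1 bears the hydroxyl group and one hydrogen, and as drawn it is a stereocentre. N9 is the lactam nitrogen and bears one hydrogen; C8, a methylene carbon, links N9 to C1. What is called its class here: steps of two public data sets, computed anew, whose bonds form, break and change in order between the same elements and in the same pattern as this one's.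

The ring as drawn has four atoms in the sequence C1, C3, N9, C8. The step changes all four bonds of this ring. C1-C3 breaks and C8-N9 breaks; these two bonds share no atom, so the ring comes apart into two molecules, one holding C3 and N9, the other C1 and C8. At the saddle point the reacting atoms C1, C3, N9 and C8 form a ring of four atoms. N9-C3 rises to a double bond, and C1-C8 rises to a double bond. The oxygen on C3, the hydroxyl group on C1 and every hydrogen stay on the atoms that carried them in the reactant. New in isocyanic acid, `[NH:9]=[C:3]=O`, is C3 with two double bonds, one to its oxygen and one to N9. New in vinyl alcohol, `[CH2:8]=[CH:1]O`, is the carbon-carbon double bond, and C1, which bears the hydroxyl group at one end of it, is no stereocentre any more.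

Barriers from the minimum at the reactant end of the path, in electronic energy, in the gas phase, on geometries optimised at B3LYP-D3(BJ)/def2-SVP. The barrier of this step: 53.0 kcal/mol at M06-2X/def2-TZVP; 52.4 kcal/mol at ωB97M-V/def2-TZVP; the move, -0.6 kcal/mol. Of its class 85 steps are computed alike: for them that move has a median of +0.6 kcal/mol, and eight of ten lie between -0.3 kcal/mol and +1.7 kcal/mol: this step lies under the lower end of that span. The barrier at M06-2X/def2-TZVP with the class's median added came within 1.1 kcal/mol of the barrier at ωB97M-V/def2-TZVP in eight of ten or more of these steps: allow for as much on a next step of the class. On this step itself 53.0 kcal/mol with the median added gives 53.6 kcal/mol, 1.2 kcal/mol from the 52.4 kcal/mol at ωB97M-V/def2-TZVP: outside that allowance; with nothing added the two barriers lie 0.6 kcal/mol apart; this step is itself among the 85 steps counted.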